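Bonds to make and break in `C[C:4]#[N+:6][O-:7].C[N:5]=[C:1]=O>>C[c:4]1[n:6][o:7][c:1](=O)[n:5]1C`: C4-N5 and O7-C1 form, and nothing breaks outright. Read the drawing atom by atom. On the left, C4 carries a methyl group and is joined to N6, and N6 is joined to O7; N6 has the formal plus charge and O7 the formal minus. In the other molecule, N5 carries a methyl group and is double-bonded to C1, and C1 has its own double bond to an oxygen that takes part in neither new bond. On the right, the chain C4, N6, O7 is closed through C1 and N5 into a five-membered ring, the formal charges are gone, and the carbonyl oxygen on C1 is still there. N5-C1 drops to a single bond, and C4-N6 drops from a triple to a double bond.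

The step drawn here, read from left to right, is a 1,3-dipolar cycloaddition of a nitrile oxide to an isocyanate.

At the saddle point the reacting atoms form a ring of five atoms: C4, N5, C1, O7 and N6. That saddle point and the minima on both sides were optimised at B3LYP-D3(BJ)/def2-SVP in the gas phase. Every other level in these notes is a single point on those geometries, with nothing reoptimised. Questions for my later self: what does changing to each other level do to the barrier, how high is the barrier at each one, and what is the reaction energy at each one? Energies are given in electronic energy at B3LYP-D3(BJ)/def2-SVP in the gas phase, unless something else is named, and a barrier is counted from the separated molecules.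

Shifts come before the barriers themselves, taken one functional after another and, inside a functional, one basis set after another. For the opening single point, in electronic energy in the gas phase, the change from B3LYP-D3(BJ)/def2-SVP to B3LYP/6-31G(d)//B3LYP-D3(BJ)/def2-SVP raises the barrier, counted from the separated molecules, by 3.5 kcal/mol. With that basis set kept and the functional changed, in electronic energy in the gas phase, the change from B3LYP-D3(BJ)/def2-SVP to M06-2X/6-31G(d)//B3LYP-D3(BJ)/def2-SVP raises the barrier, counted from the separated molecules, by 2.8 kcal/mol. With the functional kept and the basis set changed, in electronic energy in the gas phase, the change from B3LYP-D3(BJ)/def2-SVP to M06-2X/6-311+G(d,p)//B3LYP-D3(BJ)/def2-SVP raises the barrier, counted from the separated molecules, by 4.2 kcal/mol. The closing single point brings another functional and another basis set, and in electronic energy in the gas phase, the change from B3LYP-D3(BJ)/def2-SVP to ωB97M-V/def2-TZVP//B3LYP-D3(BJ)/def2-SVP raises the barrier, counted from the separated molecules, by 1.7 kcal/mol.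

Now the barriers themselves, in the same order, beginning from the geometry's own level. The calculation gives a 19.6 kcal/mol barrier in electronic energy above the separated molecules at B3LYP-D3(BJ)/def2-SVP in the gas phase as the reference. Then comes a 23.1 kcal/mol barrier in electronic energy above the separated molecules at B3LYP/6-31G(d)//B3LYP-D3(BJ)/def2-SVP in the gas phase. Next in line is a 22.4 kcal/mol barrier in electronic energy above the separated molecules at M06-2X/6-31G(d)//B3LYP-D3(BJ)/def2-SVP in the gas phase. After that stands a 23.8 kcal/mol barrier in electronic energy above the separated molecules at M06-2X/6-311+G(d,p)//B3LYP-D3(BJ)/def2-SVP in the gas phase. The list of barriers closes with a 21.3 kcal/mol barrier in electronic energy above the separated molecules at ωB97M-V/def2-TZVP//B3LYP-D3(BJ)/def2-SVP in the gas phase.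

Now the two ends of the path: what separates the ring on the right from the two molecules on the left? The reference entry is a reaction energy of -53.8 kcal/mol in electronic energy between the separate, relaxed molecules of the two sides at B3LYP-D3(BJ)/def2-SVP in the gas phase. The computed entry behind it is a reaction energy of -51.6 kcal/mol in electronic energy between the separate, relaxed molecules of the two sides at B3LYP/6-31G(d)//B3LYP-D3(BJ)/def2-SVP in the gas phase. Then comes a reaction energy of -63.0 kcal/mol in electronic energy between the separate, relaxed molecules of the two sides at M06-2X/6-31G(d)//B3LYP-D3(BJ)/def2-SVP in the gas phase. Next in line is a reaction energy of -56.8 kcal/mol in electronic energy between the separate, relaxed molecules of the two sides at M06-2X/6-311+G(d,p)//B3LYP-D3(BJ)/def2-SVP in the gas phase. The notes close with a reaction energy of -60.0 kcal/mol in electronic energy between the separate, relaxed molecules of the two sides at ωB97M-V/def2-TZVP//B3LYP-D3(BJ)/def2-SVP in the gas phase.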